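`C[C:6](O)([CH:3]=O)[C:5](N)=[O:1]`

The ring of four reacting atoms at the saddle point of this step runs through C3, C6, C5 and O1, in the reaction `C[C:6](O)([CH:3]=O)[C:5](N)=[O:1]>>C/[C:6](O)=[C:5](/N)[O:1][CH:3]=O`.

In this step, as in every member of its class, a carbon-oxygen bond forms, a carbon-carbon bond breaks, a carbon-carbon single bond becomes a double bond and a carbon-oxygen double bond becomes a single bond; the members are steps that start from one molecule, all from two public data sets and recomputed here. Membership goes by the changing bonds and by which of them share an atom, not by what else the molecule bears; the largest member has 10 non-hydrogen atoms.

The reactant is an open-chain molecule built around a quaternary carbon, C6. This carbon bears a methyl group, a hydroxyl group, a formyl group and an amide group. The formyl carbon is C3, which holds one hydrogen and a doubly bonded oxygen and is joined to C6 by a single bond. The amide carbon is C5, which carries an amino group and the doubly bonded oxygen O1, and it too is joined to C6 by a single bond. Along the chain, O1 lies three bonds from C3, by way of C5 and C6. In the step, C3-O1 forms between the formyl carbon and the amide oxygen, and C6-C3 breaks. C6-C5 rises to a double bond, and C5-O1 drops to a single bond. The product carries a formyloxy group, with O1 as its link to C5. At the new double bond, C5 bears that group and the amino group, and C6 bears the methyl and hydroxyl groups.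

The two barriers told here count from the minimum at the reactant end of the path; in this class one molecule passes through the saddle point; all at B3LYP-D3(BJ)/def2-SVP in the gas phase, the geometries and harmonic frequencies too. The zero-point energy is the vibrational energy left at absolute zero; the saddle point's share less the starting point's is added to the electronic barrier. -1.1 kcal/mol: that is the correction of this step, whose barrier is 47.2 kcal/mol in electronic energy and 46.1 kcal/mol with zero-point energy. Counted over 244 of the class's steps, the correction has a median of -2.4 kcal/mol; the middle four fifths reach from -3.3 kcal/mol to -1.3 kcal/mol; the step told here lies over that range. Taking 2.4 kcal/mol off the electronic barrier of each of these steps gave the one with zero-point energy to within 1.1 kcal/mol in at least four cases in five: the margin to keep. Checked on this step itself: 44.8 kcal/mol from the rule, 46.1 kcal/mol from the calculation, a distance of 1.3 kcal/mol, outside the margin.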